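Notes to self on `N[C:3](N)([OH:9])[CH:6]=[CH2:1]>>N[C:3](N)=[CH:6][CH2:1][OH:9]`. Read the drawing before anything else. In the reactant `[CH2:1]=[CH:6][C:3](N)(N)[OH:9]`, C3 is a saturated carbon that bears two amino groups, the hydroxyl oxygen O9 and the vinyl group made of C6 and C1. C1 is a terminal methylene end with nothing on it but hydrogens. In the product `N[C:3](N)=[CH:6][CH2:1][OH:9]`, the hydroxyl group sits on C1, and C3 keeps both amino groups.

Bookkeeping: C3-O9 breaks and C1-O9 forms. C3-C6 rises to a double bond, and C1-C6 drops to a single bond. The reacting atoms C3, C6, C1 and O9 form a ring of four atoms at the transition state.

What would one say from the structures alone? The forecaster pictured the transition state as a hydroxide-like fragment over an allyl cation. It reasoned that the two amino groups on C3 would spread the positive charge left behind when C3-O9 stretches. The forecaster argued that this support should bring the barrier down, while it thought that separating charge without any surrounding medium would keep a cost in place. The forecaster judged that C3 could carry positive charge better than the terminal C1, so it expected the old bond to be further along at the saddle point than the new one. It expected both oxygen contacts to be stretched there, and it guessed that the contact to C1 would be the closer of the two.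

The RGD1 data set reports no path followed from this saddle point at a DFT level; it assigned the saddle point to this reaction with a trained classifier. The saddle point and the energies are the set's: electronic energies at B3LYP-D3/TZVP in the gas phase, each side as the set optimised it. Ours, at B3LYP-D3(BJ)/def2-SVP on the set's geometries, are the bond orders (Wiberg, IAO basis) and the IAO charges. The direction told here is the opposite of the one that the set lists, and the barrier at the set's level is counted from the set's own energies of the saddle point and of the side told here as the reactant.

Now the geometry of the four-membered ring. The optimised saddle point has C3-O9 at 2.51 Å and C1-O9 at 2.33 Å at the transition state. For the breaking bond, the forecast of 2.25 Å for C3-O9 came out 0.26 Å too short. The forming bond gets its own line: the forecast of 2.05 Å for C1-O9 came out 0.28 Å too short.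

How much bonding is there at those distances? By the Wiberg numbers I find C3-O9 with a bond order of 0.18 and C1-O9 with a bond order of 0.30. The carbon skeleton shows C3-C6 with a bond order of 1.20 and C1-C6 with a bond order of 1.64. The forecast that C3-O9 would be further along than C1-O9 at the transition state holds: at the transition state, C3-O9 is further along than C1-O9; by the shares of their change, 82% for C3-O9 and 31% for C1-O9. Averaging the two: on average the two forming and breaking bonds stand at 56% of their change in bond order, and this is a central transition state.

Then the energies. The calculation gives a barrier of 43.3 kcal/mol above the reactant. On the height, the blind forecast of 31.0 kcal/mol for the barrier came out 12.3 kcal/mol too low. Comparing the two sides yields a reaction energy that comes to -3.7 kcal/mol. For the way back I note a reverse barrier above the product that comes to 47.0 kcal/mol.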